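Two bonds are at stake in `CC(C)[BH-:7](C(C)C)[N+:3](C)=[CH2:8]>>CC(C)[B:7](C(C)C)[N:3](C)[CH3:8]`: B7-H7 and H7-C8. Comparing the two sides, B7-H7 breaks and H7-C8 forms, while C8-N3 drops to a single bond. The formal charges on B7 and N3 are gone on the right. The step drawn here, read from left to right, is a hydride shift from boron to carbon in the Lewis adduct of a borane and an imine. The step starts from the Lewis adduct of the borane and the imine, and the B-N bond stays; the saddle point and the path are computed here for that adduct alone, in the gas phase.

A sceptic wants to know three things here. How high is the barrier? Which kind of energy does that figure belong to? From which zero is it counted? A convention has to be fixed before any answer: energies are given in electronic energy at ωB97M-V/def2-TZVP//B3LYP-D3(BJ)/def2-SVP in the gas phase and a barrier is counted from the reactant at its lowest located minimum, unless something else is named.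

The bare electronic energy is the natural place to begin, and the calculation returns a 28.2 kcal/mol barrier above the reactant at its lowest located minimum, in electronic energy at ωB97M-V/def2-TZVP//B3LYP-D3(BJ)/def2-SVP in the gas phase. What happens once the vibrations enter? The zero point is the plain test, and here the saddle point stands at a 26.8 kcal/mol barrier above the reactant at its lowest located minimum, in electronic energy with zero-point energy at ωB97M-V/def2-TZVP//B3LYP-D3(BJ)/def2-SVP in the gas phase. Enthalpy is the next kind to check, with a 26.6 kcal/mol barrier above the reactant at its lowest located minimum, in enthalpy at ωB97M-V/def2-TZVP//B3LYP-D3(BJ)/def2-SVP in the gas phase. Free energy then needs a look of its own, and the computed value is a 27.1 kcal/mol barrier above the reactant at its lowest located minimum, in free energy (harmonic, 1 atm) at ωB97M-V/def2-TZVP//B3LYP-D3(BJ)/def2-SVP in the gas phase.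

Can the treatment of soft vibrations alter that figure? The treatment of low modes after Grimme gives each vibration an entropy between that of a harmonic oscillator and that of a free rotor, closer to the rotor the softer the vibration, and it keeps zero-point energy and enthalpy harmonic. This treatment yields a 26.9 kcal/mol barrier above the reactant at its lowest located minimum, in free energy (low modes after Grimme, 1 atm) at ωB97M-V/def2-TZVP//B3LYP-D3(BJ)/def2-SVP in the gas phase.

What about the standard state? For the harmonic treatment, the new state gives a 27.1 kcal/mol barrier above the reactant at its lowest located minimum, in free energy (harmonic, 1 M) at ωB97M-V/def2-TZVP//B3LYP-D3(BJ)/def2-SVP in the gas phase. With the low modes treated after Grimme, the same question brings a 26.9 kcal/mol barrier above the reactant at its lowest located minimum, in free energy (low modes after Grimme, 1 M) at ωB97M-V/def2-TZVP//B3LYP-D3(BJ)/def2-SVP in the gas phase.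

One doubt remains: must the count begin where it has begun so far? The path has a reactant end of its own, and that end is a separate starting point. From there the calculation reports a 28.1 kcal/mol barrier above the minimum at the reactant end of the path, in electronic energy at ωB97M-V/def2-TZVP//B3LYP-D3(BJ)/def2-SVP in the gas phase.

Where does the step lead? The step ends with a reaction energy that comes to -30.0 kcal/mol between the minima at the two ends of the path, in electronic energy at ωB97M-V/def2-TZVP//B3LYP-D3(BJ)/def2-SVP in the gas phase. The geometry level has a reaction energy that comes to -30.8 kcal/mol between the minima at the two ends of the path, in electronic energy at B3LYP-D3(BJ)/def2-SVP in the gas phase.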